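`CC(C)(OC(F)(F)F)[C:3]#[CH:7].C[S:1][OH:8]>>CC(C)(OC(F)(F)F)/[CH:3]=[CH:7]/[S@:1](C)=[O:8]`

`CCC(=O)C(C)(C)[C:3]#[CH:7].C[S:1][OH:8]>>CCC(=O)C(C)(C)/[CH:3]=[CH:7]/[S@:1](C)=[O:8]`

The pair shown is made of two reactions of a single class: from left to right as drawn, a syn addition of a sulfenic acid to an alkyne over five centres, giving the vinyl sulfoxide each time.

The single change between the two structures is one group: the trifluoromethoxy member carries a trifluoromethoxy group at the position where the propanoyl member carries a propanoyl group. The left-hand side of each reaction holds two molecules. One is a terminal alkyne with a C3-C7 triple bond, a hydrogen on C7, and C3 joined to a carbon that bears two methyl groups and the varied group. The other is the sulfenic acid, in which S1 holds a methyl group and O8, and O8 holds H8. The right-hand side holds one molecule, the vinyl sulfoxide. Two bonds are new there, C3-H8 and C7-S1, and the O8-H8 bond is gone. C3-C7 is drawn as a double bond, and the sulfur-oxygen bond, single on the left, is also drawn double. The varied group stands on neither C3 nor C7. Its oxygen in the trifluoromethoxy member and its carbonyl carbon in the propanoyl member are bonded to the carbon next to C3, on both sides of the reaction.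

The four reaction energies are computed at B3LYP-D3(BJ)/def2-SVP for the gas phase; for both members the reaction energy is taken between the separate, relaxed molecules of the two sides, right-hand side less left-hand side; the structures of reactants and products were optimised once, at B3LYP-D3(BJ)/def2-SVP, and their harmonic frequencies come from that level too; which member has the lower, that is the more negative, reaction energy is said only for differences above 1.0 kcal/mol; each free energy is that of ideal gases at 1 atm and 298.15 K; two molecules end as one in both reactions: translation and rotation are given up for vibration, a loss of entropy that the free energy counts and the electronic energy does not. In electronic energy the reaction energy of the trifluoromethoxy member is -29.1 kcal/mol and that of the propanoyl member -25.5 kcal/mol: the trifluoromethoxy member is lower in reaction energy by 3.6 kcal/mol. The reaction energies in free energy are -13.8 kcal/mol (the trifluoromethoxy member) and -10.6 kcal/mol (the propanoyl member), so that the trifluoromethoxy member lies 3.2 kcal/mol lower. Run the propanoyl member's reaction forwards and the trifluoromethoxy member's backwards, on paper: the energy of that exchange is the propanoyl member's reaction energy less the trifluoromethoxy member's. The shifts from electronic energy to free energy are +15.3 kcal/mol (the trifluoromethoxy member) and +14.9 kcal/mol (the propanoyl member): the difference goes from +3.6 kcal/mol to +3.2 kcal/mol, a change of 0.4 kcal/mol. The count for this class covers 217 pairs built from 172 reactions: a pair's difference changes by a median of 0.4 kcal/mol, against 14.9 kcal/mol for a reaction energy alone, both as sizes; in eight pairs out of ten the change is 0.8 kcal/mol or less; a lower member can be named in electronic energy in 144 pairs: in free energy the same member is lower in 135, the other in none, and the call is too close in 9; that count includes this pair. For a pair of the class that was not counted, the difference in free energy can be put equal to the one in electronic energy, a rule that is off by 0.8 kcal/mol or less eight times out of ten; of the 144 ranked pairs the ranking survives in 135; one reaction energy alone shifts by 14.9 kcal/mol in the median, at least double the 0.4 kcal/mol of a difference; whether the harmonic treatment is right in itself, these counts do not say. For this pair the rule is off by 0.4 kcal/mol, a miss within the 0.8 kcal/mol that covers eight pairs in ten; the ranking is the same both times: the trifluoromethoxy member lies lower in electronic energy and in free energy.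

How often such an estimate holds was counted on some computed cases of the class; for further cases it may hold less often.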